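Which bonds are made and broken in `C[C:6](CCC#N)([CH3:4])[N+:1](C)(C)[O-:9]>>C[C:6](CCC#N)=[CH2:4].C[N:1](C)[OH:9]`, and how high is the barrier of this step? As drawn, from left to right, this step is a Cope elimination. H4-O9 forms, H4-C4 breaks and C6-N1 breaks, and C4-C6 rises to a double bond. The reactant `C[C:6]([CH3:4])(CCC#N)[N+:1](C)(C)[O-:9]` is an amine oxide. N1 carries a formal positive charge and is bonded to two methyl groups, to C6 and to O9. O9 carries a formal negative charge and has N1 as its one bonded neighbour. C6 is a fully substituted carbon: besides N1 it bears a methyl group, a chain of two methylene groups ending in the cyano group, and C4. C4 is a methyl carbon, and H4 is one of its three hydrogens. The products are `[CH2:4]=[C:6](C)CCC#N` and `C[N:1](C)[OH:9]`. In the first, C4 is a methylene end, double-bonded to C6. In the second, O9 bears the former H4 and N1 is neutral. Geometries from B3LYP-D3(BJ)/def2-SVP; on them electronic energies in the gas phase, barriers from the reactant at its lowest located minimum. At B3LYP-D3(BJ)/def2-SVP this step's barrier is 18.0 kcal/mol, at ωB97M-V/def2-TZVP 27.6 kcal/mol: a move by +9.6 kcal/mol. Computed alike, 81 steps of its class show a median move of +9.1 kcal/mol; the middle eight tenths reach from +4.9 kcal/mol to +12.0 kcal/mol: this step lies inside that span. For a next step computed alike, put the ωB97M-V/def2-TZVP barrier at the B3LYP-D3(BJ)/def2-SVP barrier plus the class's median, allowance 4.2 kcal/mol: eight of ten or more of the steps counted came within the allowance. With nothing added this step's barrier at B3LYP-D3(BJ)/def2-SVP lies 9.6 kcal/mol from the one at ωB97M-V/def2-TZVP; the class's median brings it to 27.1 kcal/mol, which is 0.5 kcal/mol off: within the allowance. The 81 steps counted do not include this step.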